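Trust the drawing before anything else, and read only what it shows. The azide `Clc1ccccc1[N:1]=[N+:2]=[N-:4]` has three nitrogens in a row: N1 is bonded to a benzene ring that bears a chlorine on the carbon next to N1, N2 stands in the middle with a formal positive charge, and N4 is the terminal atom with a formal negative charge. Its partner `O=[N+]([O-])[C:5]1=[CH:9]CCC1` is a five-membered carbon ring. In that ring C5 carries the nitro group and C9 carries one hydrogen, with the double bond C9-C5 between them. The remaining three ring atoms are methylene groups. As drawn, the whole step runs `Clc1ccccc1[N:1]=[N+:2]=[N-:4].O=[N+]([O-])[C:5]1=[CH:9]CCC1>>O=[N+]([O-])[C@:5]12CCC[C@H:9]1[N:1](c1ccccc1Cl)[N:2]=[N:4]2`.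

The step drawn here, read from left to right, is a 1,3-dipolar cycloaddition of an azide to an alkene.

Two bonds form: N1-C9 forms between the nitrogen bearing the benzene ring and the carbon bearing the hydrogen, and N4-C5 forms between the terminal nitrogen and the carbon bearing the nitro group. C9-C5 drops to a single bond, and so does N1-N2. The drawn product has C5 and C9 shared by the old carbon ring and the new nitrogen ring, with N2 between N1 and N4.

A drawing leaves height and position open, so the numbers must come from the calculation. What follows is electronic energy at B3LYP-D3(BJ)/def2-SVP in the gas phase, with each barrier counted from the complex of the two partners, wherever nothing else is named. Further, by bond order is meant the Wiberg bond order in the IAO basis.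

So take the pairs N1 and C9, N4 and C5: what distances and what energy does the calculation have for them near the start of the stretch in which the bonds change? The point at 1% of the stretch of the path in which the bonds change has an electronic energy at B3LYP-D3(BJ)/def2-SVP in the gas phase of 8.4 kcal/mol above the complex of the two partners, with 2.47 Å for N1-C9 (bond order 0.06), 2.65 Å for N4-C5 (0.04).

How high is the barrier to forming N1-C9 and N4-C5, and what does a second level say? The calculation gives a barrier of 17.6 kcal/mol at B3LYP-D3(BJ)/def2-SVP in the gas phase, in electronic energy, above the complex of the two partners, next to a barrier of 20.1 kcal/mol at ωB97M-V/def2-TZVP//B3LYP-D3(BJ)/def2-SVP in the gas phase, in electronic energy, above the complex of the two partners.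

And where does the transition state lie on the way? The transition state lies at 44% of the stretch of the path in which the bonds change.

How far have the bond changes come by then? Judged by how far the bond changes have come at the transition state, 35% on average (under 40% early, over 60% late), the transition state is early; the per cent of the stretch says where it lies on the way, which is another measure. Along the path the bonds change in one stage.

What do N1-C9 and N4-C5 show beyond the transition state? The point at 50% of the stretch of the path in which the bonds change has an electronic energy at B3LYP-D3(BJ)/def2-SVP in the gas phase of 17.1 kcal/mol above the complex of the two partners, with 2.02 Å for N1-C9 (bond order 0.44), 2.11 Å for N4-C5 (0.39). From the point at 50% of that stretch the energy has 38.7 kcal/mol yet to fall to the minimum at the product end of the path. For the step as a whole, the calculation has a reaction energy of -21.6 kcal/mol at B3LYP-D3(BJ)/def2-SVP in the gas phase, in electronic energy, between the minima at the two ends of the path.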